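`C1=[CH:7][O:5][CH:2]=[N:6]N1`

The ring to start from is `O1[CH:2]=[N:6][NH:8][CH:3]=[CH:7]1`, a ring of six atoms with one oxygen in it. C2 bears a hydrogen, is bound to that oxygen and is double-bonded to N6. C7 bears a hydrogen too, is bound to the oxygen on its other side and is double-bonded to C3. N8 bears a hydrogen and stands between N6 and C3. The oxygen, called O5 on the second path, has C2 on one side and C7 on the other, and each of these two carbons belongs to a double bond.

What can the ring do with those two carbons? On path 1, `O1[CH:2]=[N:6][NH:8][CH:3]=[CH:7]1>>O1[C@H:2]2[N:6]=[NH+:8][CH-:3][C@@H:7]12`, C2-C7 forms across the oxygen. The oxygen keeps both its bonds and ends in a three-membered ring fused to a five-membered ring, drawn with a negative charge on C3 and a positive one on N8. C7-C3 drops to a single bond, and so does C2-N6, while N6-N8 rises to a double bond.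

And the other branch of the fork? On path 2, `C1=[CH:7][O:5][CH:2]=[N:6]N1>>c1[nH][n:6]([CH:2]=[O:5])[cH:7]1`, C7 finds a new partner. C7-N6 forms and C7-O5 breaks. C2-O5 rises to a double bond and C2-N6 drops to a single bond. The oxygen leaves the ring as part of a formyl group on N6, and what remains is a ring of four atoms: N6, C7, C3 and N8.

Which path should have the lower barrier? The forecaster reasoned that path 1 would end in a charge-separated bicycle with no delocalisation gain. It expected a transition state on that path to carry much of that charge separation already. For path 2 the forecaster argued that a strong carbon-oxygen double bond would replace a weak ring ether bond. The forecaster expected that path 2 would have the lower barrier, and it also guessed a definite size for the gap.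

Unless something else is named, an energy here is an electronic energy at ωB97M-V/def2-TZVP on geometries from B3LYP-D3(BJ)/def2-SVP in the gas phase, and a barrier is counted from the minimum at the reactant end of the path. The blind forecast that path 2 would have the lower barrier does not hold: the barrier in electronic energy above the minimum at the reactant end of the path at ωB97M-V/def2-TZVP//B3LYP-D3(BJ)/def2-SVP in the gas phase on path 2, 87.8 kcal/mol, is higher than that on path 1, 25.3 kcal/mol. Now the gap. The blind forecast of 15.0 kcal/mol for the gap by which path 2 would lie below the other, both barriers taken in electronic energy above the minimum at the reactant end of the path at ωB97M-V/def2-TZVP//B3LYP-D3(BJ)/def2-SVP in the gas phase, came out 77.5 kcal/mol too large.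

Where does that leave the fork? The barrier in electronic energy above the minimum at the reactant end of the path at ωB97M-V/def2-TZVP//B3LYP-D3(BJ)/def2-SVP in the gas phase of path 2 lies 62.5 kcal/mol above that of path 1, and path 1 is favoured over path 2, of the paths computed.

How do the atoms stand at each saddle point? Bond orders are Wiberg bond orders in the IAO basis and charges are IAO charges, at B3LYP-D3(BJ)/def2-SVP. The new bond on path 1 joins C7 with a charge of 0.00 e at the transition state of path 1 and C2 with a charge of 0.14 e. On path 2 the reacting atoms C7, O5, C2 and N6 form a ring of four atoms at the transition state. That ring holds C7 with a charge of -0.21 e at the transition state of path 2, O5 with a charge of -0.34 e and N6 with a charge of -0.30 e.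

How far have the bonds moved on path 2? The two forming and breaking bonds have made 60% of their change in bond order on average, with a synchronicity of 0.69 at the transition state of path 2. Of the two, C7-O5 is further along than C7-N6 at the transition state of path 2.

And where on each path does the saddle point stand? The transition state is late in both paths.

What separates the two ends of each path? The reaction energy in electronic energy between the minima at the two ends of the path at ωB97M-V/def2-TZVP//B3LYP-D3(BJ)/def2-SVP in the gas phase on path 1, 23.7 kcal/mol, is higher than that on path 2, 14.6 kcal/mol.

Last comes a second pair of barriers. Path 1 has a barrier on path 1 of 26.0 kcal/mol in electronic energy above the minimum at the reactant end of the path at B3LYP-D3(BJ)/def2-SVP in the gas phase. Path 2 has a barrier on path 2 of 83.5 kcal/mol in electronic energy above the minimum at the reactant end of the path at B3LYP-D3(BJ)/def2-SVP in the gas phase.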